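The reactant `C[C:5]12C[CH:8]1[CH:7]=[N:4]2` is a bicycle of two small rings. C5 bears a methyl group and is bonded to N4, to C8 and to an unlabelled methylene carbon. That methylene carbon is also bonded to C8, so C5, C8 and the methylene carbon make up a three-membered ring. C8 carries one hydrogen and is bonded to C7, and C7 is doubly bonded to N4, so C5, N4, C7 and C8 make up a four-membered ring. The two rings share the edge C5-C8. The product `C[C:5]1=[N:4][CH:7]=[CH:8]C1` contains a single five-membered ring with the methyl group still on C5. The bond C5-C8 breaks. The bond C7-N4 drops to a single bond. C5-N4 rises to a double bond, and C7-C8 rises to a double bond as well. No atom leaves the molecule and no new sigma bond is drawn.

From the structures one would expect the shared bond to be a weak one. The forecaster reasoned that the orbitals freed on C5 and C8 would overlap with the neighbouring imine as soon as the bond stretches. It reasoned that this help should keep the barrier moderate. The forecaster judged that the opening of two small rings into one conjugated ring should release much energy. The forecaster concluded that the transition state should therefore look like the reactant, that is, early. The forecaster pictured one bond cleavage with the electrons shifting along with it, so it expected a path in one stage with no intermediate.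

Now the path itself, taken from the reactant end. For the energies along it, the level is B3LYP-D3(BJ)/def2-SVP in the gas phase and the energies are given in electronic energy, unless something else is named; a barrier is counted from the minimum at the reactant end of the path. For the state of the bonds, the charges are IAO charges and the bond orders are of Wiberg's kind, in the IAO basis. The bond to watch is the shared edge of the two rings. In the middle of the stretch, 51% into the stretch of the path in which the bonds change, the electronic energy at B3LYP-D3(BJ)/def2-SVP in the gas phase stands at 16.6 kcal/mol above the minimum at the reactant end of the path; C5-C8 is 1.80 Å long (bond order 0.66). What remains to be asked is how long this bond is, and how much bond order it keeps, where the energy has its maximum. Near the end of the stretch, 92% into that stretch the energy stands at 24.6 kcal/mol; C5-C8 is 1.98 Å long (bond order 0.26). This maximum corresponds to a barrier of 24.6 kcal/mol in electronic energy above the minimum at the reactant end of the path at B3LYP-D3(BJ)/def2-SVP in the gas phase. A single-point energy on the same geometries yields a barrier of 25.1 kcal/mol in electronic energy above the minimum at the reactant end of the path at ωB97M-V/def2-TZVP//B3LYP-D3(BJ)/def2-SVP in the gas phase. As to the height, the blind forecast of 24.0 kcal/mol for the barrier in electronic energy above the minimum at the reactant end of the path at B3LYP-D3(BJ)/def2-SVP in the gas phase was 0.6 kcal/mol too low, which counts as a hit. On the place of the saddle point along the path, the blind forecast that the transition state would be early does not hold: judged by how far the bond changes have come, the transition state is late. The forecast that the path would run in one stage holds: the path has a single stage.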